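I start with the ring as drawn, `[o:3]1[cH:9][cH:4][nH:2]1`. Four atoms make it up: O3, C9, C4 and N2. O3 and N2 are bonded to each other. N2 carries a hydrogen. C9 and C4 each carry one hydrogen and nothing else. There are no substituents beyond these hydrogens, and no formal charges anywhere.

Now the product, `[H]/[N:2]=[CH:4]\[CH:9]=[O:3]`. It is an open chain. N2 still has its hydrogen and is now doubly bonded to C4. C9 is doubly bonded to O3, an aldehyde end. C4 and C9 are still joined. I write the whole step down: `[o:3]1[cH:9][cH:4][nH:2]1>>[H]/[N:2]=[CH:4]\[CH:9]=[O:3]`.

I take the bonds one by one. N2-O3 breaks; this is the only bond that is lost, and no new bond forms. N2-C4 rises to a double bond. C9-O3 rises to a double bond. The link between the two carbons drops to a single bond, but stays in place and holds the chain in one piece. So the ring opens at its nitrogen-oxygen edge, and the atom count stays as it was.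

At the saddle point the reacting atoms form a ring of four atoms. Saddle point and the minima on both sides were optimised at B3LYP-D3(BJ)/def2-SVP in the gas phase. Every other level is a single point on those geometries.

What is open? How high is the barrier for opening this ring? How much energy does the opening set free? And what does each of the other levels say about the same saddle point?

I need a convention before any energy: energies are given in electronic energy at B3LYP-D3(BJ)/def2-SVP in the gas phase, unless something else is named, and a barrier is counted from the minimum at the reactant end of the path.

Barriers come next. For the geometry's own level I note a 21.1 kcal/mol barrier in electronic energy above the minimum at the reactant end of the path at B3LYP-D3(BJ)/def2-SVP in the gas phase. The second entry in my order is a 21.4 kcal/mol barrier in electronic energy above the minimum at the reactant end of the path at B3LYP/def2-SVP//B3LYP-D3(BJ)/def2-SVP in the gas phase. Next in my order stands a 26.7 kcal/mol barrier in electronic energy above the minimum at the reactant end of the path at M06-2X/def2-TZVP//B3LYP-D3(BJ)/def2-SVP in the gas phase. The remaining single point yields a 23.6 kcal/mol barrier in electronic energy above the minimum at the reactant end of the path at ωB97M-V/def2-TZVP//B3LYP-D3(BJ)/def2-SVP in the gas phase.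

Now the reaction energies, in the same order. The opening comes with a -59.6 kcal/mol reaction energy in electronic energy between the minima at the two ends of the path at B3LYP-D3(BJ)/def2-SVP in the gas phase. The second entry is a -59.3 kcal/mol reaction energy in electronic energy between the minima at the two ends of the path at B3LYP/def2-SVP//B3LYP-D3(BJ)/def2-SVP in the gas phase. The third is a -56.1 kcal/mol reaction energy in electronic energy between the minima at the two ends of the path at M06-2X/def2-TZVP//B3LYP-D3(BJ)/def2-SVP in the gas phase. The fourth is a -56.3 kcal/mol reaction energy in electronic energy between the minima at the two ends of the path at ωB97M-V/def2-TZVP//B3LYP-D3(BJ)/def2-SVP in the gas phase.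

Only now the shifts against the geometry's own level. Going from B3LYP-D3(BJ)/def2-SVP to B3LYP/def2-SVP//B3LYP-D3(BJ)/def2-SVP, in electronic energy in the gas phase, moves the barrier, counted from the minimum at the reactant end of the path, by 0.3 kcal/mol, which counts as about the same. Going from B3LYP-D3(BJ)/def2-SVP to M06-2X/def2-TZVP//B3LYP-D3(BJ)/def2-SVP, in electronic energy in the gas phase, raises the barrier, counted from the minimum at the reactant end of the path, by 5.6 kcal/mol. Going from B3LYP-D3(BJ)/def2-SVP to ωB97M-V/def2-TZVP//B3LYP-D3(BJ)/def2-SVP, in electronic energy in the gas phase, raises the barrier, counted from the minimum at the reactant end of the path, by 2.5 kcal/mol.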